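Notes on one diene, one dienophile, four paths. The diene `Br[C:8]([CH:1]=[CH2:3])=[CH2:6]` carries a bromine on its inner carbon C8. C1 is the other inner carbon, and the ends are the bare methylenes C3 and C6, with C6 joined to the bromine-bearing C8. The dienophile `COC(=O)[C:9](F)=[CH2:5]` has a fluorine and an ester group on C9, and its other end, C5, is a bare methylene.

Each end of the diene must bond to one end of the dienophile: two bonds form and a ring of six atoms closes. C1-C8 rises to a double bond, while C3-C1, C8-C6 and the dienophile's double bond drop to single bonds. The ends can pair in two ways. In the para pairing C3-C9 and C6-C5 form, giving `COC(=O)[C@:9]1(F)[CH2:3][CH:1]=[C:8](Br)[CH2:6][CH2:5]1` on the endo path and `COC(=O)[C@@:9]1(F)[CH2:3][CH:1]=[C:8](Br)[CH2:6][CH2:5]1` on the exo path. In the meta pairing C3-C5 and C6-C9 form, giving `COC(=O)[C@:9]1(F)[CH2:5][CH2:3][CH:1]=[C:8](Br)[CH2:6]1` on the endo path and `COC(=O)[C@@:9]1(F)[CH2:5][CH2:3][CH:1]=[C:8](Br)[CH2:6]1` on the exo path. Within a pairing the bonds are identical: endo and exo are the names that tell the two paths apart, and the two drawn products are mirror images, but each path gives both enantiomers, so the configuration drawn at C9 is arbitrary.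

The forecaster reasoned that the ester would make C5 the most reactive end of the dienophile. The forecaster thought that the bromine would push electron density onto C6. It reasoned that C6 with C5 should be the best pairing, and that C9 should close onto the remote end C3. The meta pairing would force C9 onto C6 beside the bromine, and it would put a weaker electronic match at the leading bond. Both meta paths should therefore lie above both para paths. The forecaster expected that endo would lie below exo in each pairing, since the ester should gain stabilising overlap with the inner carbons of the diene.

What follows is electronic energy at ωB97M-V/def2-TZVP on geometries from B3LYP-D3(BJ)/def2-SVP in the gas phase wherever nothing else is named, with each barrier counted from the separated molecules. As to the sequence of the four barriers, the blind forecast that the barriers would rise in the order the endo para path, the exo para path, the endo meta path and the exo meta path stays open: the calculation does not settle it: in rising order of the barrier in electronic energy above the separated molecules at ωB97M-V/def2-TZVP//B3LYP-D3(BJ)/def2-SVP in the gas phase: the endo para path, 18.5 kcal/mol, and the exo para path, 18.6 kcal/mol, and the endo meta path, 18.8 kcal/mol, and the exo meta path, 19.2 kcal/mol, about the same.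

Now the two para paths side by side. The barrier in electronic energy above the separated molecules at ωB97M-V/def2-TZVP//B3LYP-D3(BJ)/def2-SVP in the gas phase of the exo para path and that of the endo para path lie 0.1 kcal/mol apart, which counts as about the same, and the endo para path and the exo para path lie too close to name a winner. Bringing in the meta paths, the barrier in electronic energy above the separated molecules at ωB97M-V/def2-TZVP//B3LYP-D3(BJ)/def2-SVP in the gas phase of the endo meta path and that of the endo para path lie 0.3 kcal/mol apart, which counts as about the same, and the barrier in electronic energy above the separated molecules at ωB97M-V/def2-TZVP//B3LYP-D3(BJ)/def2-SVP in the gas phase of the exo meta path and that of the endo para path lie 0.7 kcal/mol apart, which counts as about the same. Across the series there is a range of 0.7 kcal/mol between the lowest and the highest value of the barrier in electronic energy above the separated molecules at ωB97M-V/def2-TZVP//B3LYP-D3(BJ)/def2-SVP in the gas phase in the series.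

What happens to the bonds at the transition states? Here bond orders are Wiberg bond orders in the IAO basis, at B3LYP-D3(BJ)/def2-SVP. The transition state is early in all four paths.

Start with the para pairing on the endo path: C3-C9 has made 23% of its change in bond order at the transition state of the endo para path, and C6-C5 has made 45% of its change in bond order. C6-C5 is further along than C3-C9 at the transition state of the endo para path, and that structure has a synchronicity of 0.67 at the transition state of the endo para path. On average the two forming bonds stand at 34% of their change in bond order at the transition state of the endo para path.

On the endo meta path the new bonds are C3-C5 and C6-C9: C3-C5 has made 43% of its change in bond order at the transition state of the endo meta path, and C6-C9 has made 26% of its change in bond order. That structure has a synchronicity of 0.75 at the transition state of the endo meta path, and on average the two forming bonds stand at 34% of their change in bond order at the transition state of the endo meta path.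

The exo meta path makes the same two bonds: C3-C5 has made 41% of its change in bond order at the transition state of the exo meta path, and C6-C9 has made 26% of its change in bond order. Its transition state has a synchronicity of 0.77 at the transition state of the exo meta path, and on average the two forming bonds stand at 34% of their change in bond order at the transition state of the exo meta path.

Back to the para pairing, now on the exo path: C3-C9 has made 24% of its change in bond order at the transition state of the exo para path, and C6-C5 has made 44% of its change in bond order. C6-C5 is further along than C3-C9 at the transition state of the exo para path, and that structure has a synchronicity of 0.70 at the transition state of the exo para path. On average the two forming bonds stand at 34% of their change in bond order at the transition state of the exo para path.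

One more pass over the four paths. The first path has a barrier of 10.9 kcal/mol in electronic energy above the separated molecules at B3LYP-D3(BJ)/def2-SVP in the gas phase on the endo para path. Next comes a barrier of 11.2 kcal/mol in electronic energy above the separated molecules at B3LYP-D3(BJ)/def2-SVP in the gas phase on the endo meta path. Then there is a barrier of 12.7 kcal/mol in electronic energy above the separated molecules at B3LYP-D3(BJ)/def2-SVP in the gas phase on the exo meta path. The fourth entry is a barrier of 11.6 kcal/mol in electronic energy above the separated molecules at B3LYP-D3(BJ)/def2-SVP in the gas phase on the exo para path.

Last, the products. In rising order of the reaction energy in electronic energy between the separate, relaxed molecules of the two sides at ωB97M-V/def2-TZVP//B3LYP-D3(BJ)/def2-SVP in the gas phase: the endo para path, -50.6 kcal/mol, and the exo para path, -50.6 kcal/mol, and the endo meta path, -50.0 kcal/mol, and the exo meta path, -50.0 kcal/mol, about the same.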